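`CCC[c:3]1[n:9][s:6][c:8](=O)[o:2]1>>CCC[C:3]#[N+:9][S-:6].O=[C:8]=[O:2]`

`O=[c:8]1[o:2][c:3](-c2ccc(Cl)cc2)[n:9][s:6]1>>O=[C:8]=[O:2].Clc1ccc([C:3]#[N+:9][S-:6])cc1`

Each of the two reactions drawn here, read from left to right, is a loss of carbon dioxide from a 1,3,4-oxathiazol-2-one to a nitrile sulfide.

Same core in both: each reactant is a five-membered ring of one oxygen, one sulfur, one nitrogen and two carbons, with an exocyclic carbonyl oxygen on one ring carbon. Going round the ring by label: C3 is bonded to N9, N9 to S6, S6 to C8, C8 to O2, and O2 back to C3. C8 is the carbonyl carbon. Two bonds break, C3-O2 and S6-C8, and no new bond forms between separate atoms, so the ring comes apart into two fragments. One fragment is C8 with O2 and the carbonyl oxygen: carbon dioxide, in which C8-O2 is now a double bond. The other is the open chain of C3, N9 and S6, the nitrile sulfide, drawn with a triple bond C3-N9, a positive charge on N9 and a negative charge on S6. The one change is the group on C3: a propyl chain in the propyl member, a para-chlorinated benzene ring in the 4-chlorophenyl member. That group sits directly on C3, an atom that loses a bond, and it stays on C3 in the nitrile sulfide.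

Both members' barriers are counted from the reactant at its lowest located minimum; electronic energy and the gas phase hold for every barrier here; the energies at both levels rest on the geometries optimised at B3LYP-D3(BJ)/def2-SVP; at 1.0 kcal/mol or less a gap counts as too close to call.

For the propyl member the barrier at M06-2X/def2-TZVP is 37.8 kcal/mol, for the 4-chlorophenyl member it is 40.9 kcal/mol, a gap of 3.1 kcal/mol with the propyl member as the lower.

The barriers at ωB97M-V/def2-TZVP are 38.7 kcal/mol for the propyl member and 42.0 kcal/mol for the 4-chlorophenyl member; the gap is 3.3 kcal/mol, and the lower barrier is the propyl member's.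

The change from M06-2X/def2-TZVP to ωB97M-V/def2-TZVP moves the propyl member's barrier by +0.9 kcal/mol and the 4-chlorophenyl member's by +1.1 kcal/mol: the gap (the 4-chlorophenyl member's barrier less the propyl member's) goes from +3.1 kcal/mol to +3.3 kcal/mol and so moves by 0.2 kcal/mol.

Among 189 counted pairs that 157 reactions of the class form, a barrier's move has a median size of 1.1 kcal/mol, a gap's move one of 0.1 kcal/mol, and eight of ten gaps move by no more than 0.3 kcal/mol; 97 of the pairs have a gap that is called at M06-2X/def2-TZVP: at ωB97M-V/def2-TZVP the order is kept in 96 of these, turned round in none and too close to call in 1; the count holds this pair too.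

When a further pair of the class is taken up, carry the gap over from M06-2X/def2-TZVP to ωB97M-V/def2-TZVP unchanged and allow 0.3 kcal/mol, which covers eight cases of ten; the barriers themselves move at least twice as far: 1.1 kcal/mol in the median against 0.1 kcal/mol; none of these numbers says how accurate either level is.

The gap of this pair moves by 0.2 kcal/mol, which lies within the 0.3 kcal/mol of eight in ten; the order of the two holds, with the propyl member the lower at M06-2X/def2-TZVP as at ωB97M-V/def2-TZVP.

How often such an estimate holds was counted on some computed cases of the class; for further cases it may hold less often.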